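Question: for the rearrangement `C[Si](C)(C)/[CH:7]=[CH:8]\[O:4][CH2:3][CH:1]=[CH2:9]>>C[Si](C)(C)[C@@H:7]([CH2:9][CH:1]=[CH2:3])[CH:8]=[O:4]` through a boat-shaped ring of six reacting atoms, how high is the barrier, how long are the two switching bonds at the saddle point, and where along the path does that point lie?

The forecaster thought at once of a sigmatropic shift in which all six reacting atoms move in a single cyclic array. The drawn structures give the outline. In `C[Si](C)(C)/[CH:7]=[CH:8]\[O:4][CH2:3][CH:1]=[CH2:9]` the oxygen O4 links the vinyl carbon C8 to the allylic methylene C3. The trimethylsilyl group stands on C7, the other vinyl carbon. On the way to `C[Si](C)(C)[C@@H:7]([CH2:9][CH:1]=[CH2:3])[CH:8]=[O:4]` the bond O4-C3 breaks and the bond C7-C9 forms. In the drawing C8-O4 rises to a double bond and C3-C1 rises to a double bond. In turn C7-C8 drops to a single bond and C1-C9 drops to a single bond. The product is an aldehyde that carries the silyl group and the new allyl chain on C7.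

On the barrier, the forecaster reasoned that the parent rearrangement without substituents should set the baseline. It reasoned that the boat should cost extra against a chair, since the staggered overlap of the chair would be given up. The forecaster argued further that the silyl group on the bond-forming carbon would be pushed toward the allyl part and would eclipse the approaching methylene end, so that the climb should be raised again. The guessed barrier was therefore expected to lie somewhat above the parent value.

On the geometry, the forecaster assumed that the ether bond would give way somewhat ahead of the carbon-carbon bond, since oxygen was thought to be the better leaving partner and the ether bond was thought to be polarised. It reasoned that the breaking bond should be clearly stretched and that the forming contact should still be distinctly longer than that. The forecaster pictured the boat as resisting close approach of its two ends, so the gap should be a touch wider than in a chair.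

On the position, the forecaster judged that making and breaking would both be about midway and that the release of energy would be mild. It concluded that the saddle point should be central.

Now to the optimised structures, beginning with the breaking bond. The path starts with O4-C3 measuring 1.42 Å at the reactant end of the path, and the saddle point has O4-C3 measuring 1.99 Å at the transition state. For this distance, the forecast of 1.95 Å for O4-C3 was 0.04 Å too short, which counts as a hit. The other end of the ring is the contact between the silyl-bearing carbon and the terminal methylene. The same structure shows C7-C9 measuring 2.51 Å, and the path finishes with C7-C9 measuring 1.54 Å at the product end of the path. The blind forecast of 2.30 Å for C7-C9 at the transition state was 0.21 Å too short.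

The lengths say where the atoms are; how much bonding has shifted is a separate question. A word on definitions comes with it: the charges are IAO charges and the bond orders are of Wiberg's kind, in the IAO basis, at B3LYP-D3(BJ)/def2-SVP. The two switching bonds carry a bond order of 0.38 for O4-C3 at the transition state and a bond order of 0.26 for C7-C9. Expressed as progress, O4-C3 stands at 60% of its change in bond order, while C7-C9 stands at 26% of its change in bond order. The forming bond is thus less far along than the forecaster's guess of about midway. Across the pair, the two forming and breaking bonds have made 43% of their change in bond order on average. As to the location of the saddle point, the blind forecast that the transition state would be central holds: this is a central transition state.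

The energy is left. The convention is this: the level is ωB97X-D/def2-TZVP//B3LYP-D3(BJ)/def2-SVP in the gas phase and the energies are given in electronic energy with zero-point energy, unless something else is named; a barrier is counted from the reactant at its lowest located minimum. Passing through the boat costs the molecule a barrier of 36.7 kcal/mol in electronic energy with zero-point energy above the reactant at its lowest located minimum at ωB97X-D/def2-TZVP//B3LYP-D3(BJ)/def2-SVP in the gas phase. Against that figure, the blind forecast of 31.5 kcal/mol for the barrier in electronic energy with zero-point energy above the reactant at its lowest located minimum at ωB97X-D/def2-TZVP//B3LYP-D3(BJ)/def2-SVP in the gas phase was 5.2 kcal/mol too low.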